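Which bonds have to change in `C1COC(/[C:5](=[CH:1]\COC[CH:8]=[CH2:7])[CH:9]=[CH2:6])O1>>C1COC([C:5]2=[CH:9][CH2:6][CH2:7][C@H:8]3COC[C@H:1]32)O1`, and what does the calculation make of the step?

As drawn, from left to right, this step is an intramolecular Diels-Alder reaction.

Two bonds have to be made, C1-C8 and C6-C7, and both are new on the product side. None of the drawn bonds breaks; what is gone on the product side is three double bonds. C1-C5 drops to a single bond, C9-C6 drops to a single bond, and C8-C7 drops to a single bond, while C5-C9 rises to a double bond.

The molecule on the left is one chain of reacting carbons, C1, C5, C9 and C6, with a double bond at each end of that run, and a separate alkene made of C8 and C7. A tether of a methylene, an ether oxygen and a second methylene links C1 to C8. C6 and C7 are both methylene ends, while C1, C8 and C9 each carry one hydrogen. C5 bears a dioxolane ring, attached through the ring carbon that stands between the two oxygens.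

The molecule on the right is a bicycle. A six-membered carbocycle holds C1, C5, C9, C6, C7 and C8, and the tether with C1 and C8 makes a five-membered ring that shares the C1-C8 bond with it. C1 and C8 are now stereocentres.

The geometries, the harmonic frequencies and the energies all come from one level, B3LYP-D3(BJ)/def2-SVP in the gas phase; in this class one molecule becomes another; both reaction energies are differences between the reactant and the product, each at its lowest located minimum, product side less reactant side. This step's reaction energy is -41.2 kcal/mol in electronic energy and -37.4 kcal/mol with zero-point energy: a correction of +3.8 kcal/mol. The correction is a change in zero-point energy, the energy that every vibration keeps even at absolute zero: as many molecules leave as entered, and what changes is how stiff the vibrations are. Across all classes, over 14,077 computed steps in which one molecule becomes another (none larger than 26 non-hydrogen atoms), the correction has a median of 0.0 kcal/mol, and four in five lie between -0.9 kcal/mol and +1.8 kcal/mol; without a class to go by, the estimate is the electronic reaction energy itself, give or take 1.8 kcal/mol. Counting this class alone, 360 steps give a median correction of +4.1 kcal/mol, four in five between +3.6 kcal/mol and +4.6 kcal/mol; this step lies inside that range. With the class known, add 4.1 kcal/mol to a further step's electronic reaction energy to get the one with zero-point energy, with a margin of 0.5 kcal/mol (how far that range reaches from its median); neither margin says how accurate a reaction energy is at this level: each measures the spread of the correction. Here the rule by the count of molecules leaves -41.2 kcal/mol as it stands, and the calculation gives -37.4 kcal/mol: a gap of 3.8 kcal/mol, outside that rule's margin of 1.8 kcal/mol. The class's rule, worked likewise: -41.2 kcal/mol plus 4.1 kcal/mol gives -37.1 kcal/mol, 0.3 kcal/mol from the computed -37.4 kcal/mol, inside the class's margin of 0.5 kcal/mol; of the two the class's rule lands nearer.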